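Student: How high is the barrier of this step, and how much does that figure depend on the level of theory?

Tutor: Let us go slowly and start with the drawing: `Cl[C:7]([CH:9]=[CH2:6])=[CH2:4].CC(=O)OC[CH:3]=[O:2]>>CC(=O)OC[C@H:3]1[CH2:6][CH:9]=[C:7](Cl)[CH2:4][O:2]1`. In the diene, C4 and C6 are the two methylene ends. C7, next to C4, carries the chlorine, and C9, next to C6, carries a hydrogen. In the other molecule, the aldehyde carbon C3 is double-bonded to O2 and carries the acetoxymethyl group and one hydrogen.

Now compare the two sides of the arrow. Two bonds form, C6-C3 and C4-O2. C3-O2 drops to a single bond. C6-C9 and C7-C4 each drop to a single bond too, and C9-C7 rises to a double bond. The product holds a six-membered ring made of C3, C6, C9, C7, C4 and O2, with the chlorine on C7 and the acetoxymethyl group on C3.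

As drawn, from left to right, this step is a hetero-Diels-Alder reaction of a diene with a heterodienophile.

At the saddle point the reacting atoms form a ring of six atoms, and with the acetoxymethyl group as the reference the arrangement is exo. The saddle point and the minima on both sides were optimised at B3LYP-D3(BJ)/def2-SVP, and each other level is a single point on those geometries. The level is B3LYP-D3(BJ)/def2-SVP in the gas phase, the energies are given in electronic energy and a barrier is counted from the separated molecules, unless something else is named.

That leaves two open questions. What does a single point at M06-2X/def2-TZVP do to the barrier? What does one at ωB97X-D/6-311+G(d,p) do to it?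

Take the shifts one level at a time. Going from B3LYP-D3(BJ)/def2-SVP to M06-2X/def2-TZVP//B3LYP-D3(BJ)/def2-SVP, in electronic energy in the gas phase, raises the barrier, counted from the separated molecules, by 6.8 kcal/mol. Going from B3LYP-D3(BJ)/def2-SVP to ωB97X-D/6-311+G(d,p)//B3LYP-D3(BJ)/def2-SVP, in electronic energy in the gas phase, raises the barrier, counted from the separated molecules, by 6.3 kcal/mol.

And the barriers themselves? One set of structures, the saddle point and the minima on both sides as optimised at B3LYP-D3(BJ)/def2-SVP, gives a barrier in electronic energy above the separated molecules in the gas phase of 19.6 kcal/mol at B3LYP-D3(BJ)/def2-SVP, 26.4 kcal/mol at M06-2X/def2-TZVP and 25.9 kcal/mol at ωB97X-D/6-311+G(d,p).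

One more question belongs beside any barrier: how do the two ends of the step lie relative to each other? The optimised minima carry a -29.6 kcal/mol reaction energy in electronic energy between the separate, relaxed molecules of the two sides at B3LYP-D3(BJ)/def2-SVP in the gas phase. A single point on those minima yields a -29.1 kcal/mol reaction energy in electronic energy between the separate, relaxed molecules of the two sides at M06-2X/def2-TZVP//B3LYP-D3(BJ)/def2-SVP in the gas phase. The remaining single point yields a -29.0 kcal/mol reaction energy in electronic energy between the separate, relaxed molecules of the two sides at ωB97X-D/6-311+G(d,p)//B3LYP-D3(BJ)/def2-SVP in the gas phase.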